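`C[C:9]([CH3:10])=[C:6](C)[CH-:8][N+:3]#[C:4]c1ccc(Br)cc1`

Notes to self, this step. C9 carries two methyl groups, and the carbon of one of them is C10, which holds H10 and two further hydrogens. C9 has a double bond to C6, and C6 carries a methyl group of its own plus C8. C8 has one hydrogen and the formal negative charge and is bonded to N3. N3 has the formal positive charge and a triple bond to C4, and C4 carries a para-bromophenyl ring and no hydrogen.

Reaction: `C[C:9]([CH3:10])=[C:6](C)[CH-:8][N+:3]#[C:4]c1ccc(Br)cc1>>C[C:9](=[CH2:10])/[C:6](C)=[CH:8]\[N:3]=[CH:4]\c1ccc(Br)cc1`. As drawn, from left to right, this step is a [1,6] shift of hydrogen from a methyl group, cis to the dipole on the far carbon of the vinyl group, to the nitrile carbon of a C-vinyl nitrile ylide, giving a 2-azatriene.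

Reading along the open chain, the atoms run C10, C9, C6, C8, N3, C4, with H10 on one end of it and nothing in the way of a hydrogen on the other end. H10-C10 breaks and H10-C4 forms. C10-C9 rises to a double bond. C9-C6 drops to a single bond. C6-C8 rises to a double bond. The second methyl group on C9 and the one on C6 take no part in any of these changes of bonding.

The product is neutral as drawn, with both formal charges gone. C10 is now a methylene end, and C4 bears the former H10 beside the aryl ring, with a double bond to N3 where the reactant has the triple bond.

Geometries from B3LYP-D3(BJ)/def2-SVP; on them electronic energies in the gas phase, barriers from the reactant at its lowest located minimum. 11.5 kcal/mol at B3LYP-D3(BJ)/def2-SVP, 12.9 kcal/mol at B3LYP-D3(BJ)/def2-TZVP: this step's barrier moves by +1.4 kcal/mol between the two. Over 166 steps of the class, computed alike, that change has a median of +1.4 kcal/mol; its middle eight tenths run from +1.1 kcal/mol to +1.7 kcal/mol: this step lies inside that span. For a next step computed alike, put the B3LYP-D3(BJ)/def2-TZVP barrier at the B3LYP-D3(BJ)/def2-SVP barrier plus the class's median, allowance 0.3 kcal/mol: of the steps counted, eight of ten or more bear that out. If nothing is added, this step's barrier at B3LYP-D3(BJ)/def2-SVP is 1.4 kcal/mol off the one at B3LYP-D3(BJ)/def2-TZVP; adding the median gives 12.9 kcal/mol and leaves 0.0 kcal/mol: within the allowance. This step is one of the 166 steps counted.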